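Let us start with what the board shows us. We write the step as `FC(F)(F)c1cccc([N:7]=[N+:1]=[N-:4])c1.COC(=O)C[C:2]#[CH:6]>>COC(=O)C[c:2]1[n:7](-c2cccc(C(F)(F)F)c2)[n:1][n:4][cH:6]1`. On the left, N7 carries a benzene ring with a trifluoromethyl group meta to it, N1 is the middle nitrogen, and N4 is the open end of the chain. On the alkyne, C6 bears only a hydrogen, while C2 bears a methylene that leads on to the ester group. As drawn, from left to right, this step is a 1,3-dipolar cycloaddition of an azide to an alkyne. The product is drawn with a five-membered ring of three nitrogens and two carbons. N7-C2 and N4-C6 are the two bonds that form.

The forecaster reasoned that both new bonds would form in a single step. It reasoned that the barrier would be set by the cost of bending the linear azide and alkyne into the ring geometry. The forecaster expected the trifluoromethyl group to pull electron density from the azide and to lower the barrier. It expected the ester group to act only inductively across its methylene. The aryl group on N7 and the methylene arm on C2 should come into contact, and that contact should raise the barrier and trim the energy released. The forecaster reasoned that one pi bond each from azide and alkyne would be traded for two new bonds and the stabilisation of the new ring, which should make the step exothermic.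

Now we need a convention for the energies: unless the sentence names something else, read every energy as electronic energy at ωB97M-V/def2-TZVP on geometries from B3LYP-D3(BJ)/def2-SVP in the gas phase and every barrier as measured from the separated molecules. For the climb to the saddle point, the calculation gives a 16.0 kcal/mol barrier in electronic energy above the separated molecules at ωB97M-V/def2-TZVP//B3LYP-D3(BJ)/def2-SVP in the gas phase. The blind forecast of 26.0 kcal/mol for the barrier in electronic energy above the separated molecules at ωB97M-V/def2-TZVP//B3LYP-D3(BJ)/def2-SVP in the gas phase came out 10.0 kcal/mol too high.

Let us go along the kinds of energy. Zero-point energy brings us to a 16.9 kcal/mol barrier in electronic energy with zero-point energy above the separated molecules at ωB97M-V/def2-TZVP//B3LYP-D3(BJ)/def2-SVP in the gas phase. Enthalpy comes next, with a 16.4 kcal/mol barrier in enthalpy above the separated molecules at ωB97M-V/def2-TZVP//B3LYP-D3(BJ)/def2-SVP in the gas phase. The free energy of activation is the difference in free energy between the saddle point and its starting point in a chosen standard state. We write down a 31.4 kcal/mol barrier in free energy (harmonic, 1 atm) above the separated molecules at ωB97M-V/def2-TZVP//B3LYP-D3(BJ)/def2-SVP in the gas phase. At B3LYP-D3(BJ)/def2-SVP in the gas phase, free energy (harmonic, 1 atm) in place of electronic energy raises the barrier, counted from the separated molecules, by 15.4 kcal/mol. The low modes enter next, and we reach a 31.9 kcal/mol barrier in free energy (low modes after Grimme, 1 atm) above the separated molecules at ωB97M-V/def2-TZVP//B3LYP-D3(BJ)/def2-SVP in the gas phase. The standard state is the last change on the board, and the harmonic treatment now carries a 29.5 kcal/mol barrier in free energy (harmonic, 1 M) above the separated molecules at ωB97M-V/def2-TZVP//B3LYP-D3(BJ)/def2-SVP in the gas phase. Its partner with the low modes treated as before is a 30.0 kcal/mol barrier in free energy (low modes after Grimme, 1 M) above the separated molecules at ωB97M-V/def2-TZVP//B3LYP-D3(BJ)/def2-SVP in the gas phase.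

Now we keep the geometries and change the level. On the geometries optimised at B3LYP-D3(BJ)/def2-SVP, the saddle point's and those of the minima on both sides, the barrier in electronic energy above the separated molecules in the gas phase comes to 8.6 kcal/mol at B3LYP-D3(BJ)/def2-SVP, 9.5 kcal/mol at PBE0-D3(BJ)/def2-SVP, 15.4 kcal/mol at ωB97X-D/6-311+G(d,p), 18.5 kcal/mol at ωB97X-D/def2-TZVP and 16.0 kcal/mol at ωB97M-V/def2-TZVP. We take the shifts one at a time. Set against B3LYP-D3(BJ)/def2-SVP, PBE0-D3(BJ)/def2-SVP//B3LYP-D3(BJ)/def2-SVP moves the barrier, counted from the separated molecules, by 0.9 kcal/mol: the two values count as about the same; both barriers are in electronic energy in the gas phase. Next, set against B3LYP-D3(BJ)/def2-SVP, ωB97X-D/6-311+G(d,p)//B3LYP-D3(BJ)/def2-SVP raises the barrier, counted from the separated molecules, by 6.8 kcal/mol; both barriers are in electronic energy in the gas phase. Finally, set against B3LYP-D3(BJ)/def2-SVP, ωB97X-D/def2-TZVP//B3LYP-D3(BJ)/def2-SVP raises the barrier, counted from the separated molecules, by 9.9 kcal/mol; both barriers are in electronic energy in the gas phase.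

That leaves the place where the step leads. The path has a reaction energy of -63.2 kcal/mol in electronic energy between the minima at the two ends of the path at B3LYP-D3(BJ)/def2-SVP in the gas phase. It also has a reaction energy of -65.1 kcal/mol in electronic energy between the minima at the two ends of the path at ωB97M-V/def2-TZVP//B3LYP-D3(BJ)/def2-SVP in the gas phase. The two sides show a reaction energy of -73.8 kcal/mol in electronic energy between the separate, relaxed molecules of the two sides at ωB97M-V/def2-TZVP//B3LYP-D3(BJ)/def2-SVP in the gas phase. The blind forecast of -62.0 kcal/mol for the reaction energy in electronic energy between the separate, relaxed molecules of the two sides at ωB97M-V/def2-TZVP//B3LYP-D3(BJ)/def2-SVP in the gas phase came out 11.8 kcal/mol too high.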